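Look with me at the two partners as drawn, and at what each reacting atom carries: `CC[C:8]#[N+:4][N-:7]C.[CH2:2]=[O:5]>>CC[C:8]1=[N:4][N:7](C)[CH2:2][O:5]1`. On the left stands `CC[C:8]#[N+:4][N-:7]C`, and its reacting atoms run in a chain: C8, N4, N7. What sits on C8? An ethyl group, and C8 is drawn with a triple bond to N4. N4 carries no group of its own and bears the formal positive charge. N7, at the far end of the chain, carries a methyl group and bears the formal negative charge. The partner is formaldehyde, `[CH2:2]=[O:5]`. What sits on its carbon, C2? Two hydrogens and nothing else. O5 is bonded to C2 by a double bond and carries no group. The two ends of the chain therefore bear one carbon substituent each, and formaldehyde brings none.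

The step drawn here, read from left to right, is a 1,3-dipolar cycloaddition of a nitrile imine to a carbonyl group.

What changes between the two sides? Two bonds form: C8-O5 and N7-C2. Which end of formaldehyde goes where? O5 joins C8, the carbon with the ethyl group, and C2 joins N7, the nitrogen with the methyl group. Does anything break? As drawn, no two atoms part company: every bond on the left still links the same two atoms on the right. C8-N4 drops to a double bond, and O5-C2 drops to a single bond.

Now read the right side, `CC[C:8]1=[N:4][N:7](C)[CH2:2][O:5]1`. Its five-membered ring runs C8, N4, N7, C2, O5 and closes back on C8, and it holds two carbons, two nitrogens and one oxygen. The ethyl group stays on C8, which has a double bond to N4 and a single bond to O5. The methyl group stays on N7, which has single bonds to N4 and to C2. C2 keeps its two hydrogens and stands between N7 and O5. And the formal charges of the left side? The product is drawn with none.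

Between these two ends lies a saddle point, and there the reacting atoms C8, N4, N7, C2 and O5 form a ring of five atoms. How far have C8-O5 and N7-C2 come at that point, and where does that place this step among its like?

How far a bond has come means the share that it has made of its change in Wiberg bond order between the path's two ends; energies are electronic, at B3LYP-D3(BJ)/def2-SVP, in the gas phase, counted from the complex of the two partners. The step has a barrier of 4.5 kcal/mol and a reaction energy of -50.6 kcal/mol. The saddle point in numbers: C8-O5 2.25 Å (bond order 0.17) and N7-C2 2.10 Å (bond order 0.35). There the two forming bonds have come 23% of their way on the mean; in its class, 66 steps computed alike, the median is 26% and eight of ten lie between 24% and 29%: this step lies at the lower edge of that span, within a point of its end. Up to a reaction energy of -43.4 kcal/mol, their median, these steps make up the more downhill half, with saddle points at a median of 26%; the other half at 26%: within a point of each other: in this class the two halves do not part; this step is of the more downhill half. Over 167 classes computed alike the classes' saddle points lie at a median of 26% in the most downhill third of the classes, by their median reaction energies (-107.9 kcal/mol to -35.0 kcal/mol), of 39% in the middle third and of 51% in the third at the uphill end (-7.8 kcal/mol to +38.4 kcal/mol); this step's class, at -43.4 kcal/mol, stands in the first third; for related steps textbooks know this direction, the more downhill the earlier the saddle point, as the Hammond postulate. Eight of ten or more of the steps of this step's class keep within 3 points of its median; allow for as much on a next step of the class. For steps of this kind the more reliable ωB97M-V/def2-TZVP puts the reaction energy about 8 kcal/mol lower than B3LYP-D3(BJ)/def2-SVP does, which would make it about -59 kcal/mol for this step. At ωB97M-V/def2-TZVP the median reaction energy for this step's class would be about -51 kcal/mol in place of -43.4 kcal/mol.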